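Where along its path does the saddle point of this step lie, and how does that place it among steps of its kind?

Start with the groups at the reacting atoms in `O=[N+]([O-])[C@H:8]1[CH2:7][C:3](c2ccccc2)=[N:4]1>>O=[N+]([O-])/[CH:8]=[N:4]\[C:3](c1ccccc1)=[CH2:7]`. C8 carries a nitro group and one hydrogen, and it is the stereocentre of the reactant. C7, its neighbour, is a methylene carbon with two hydrogens and no other substituent. C3 carries the phenyl group. N4 carries no substituent at all: it has a double bond to C3 and a single bond to C8, and nothing else. So the nitro group stands on one end of the bond that breaks and the methylene group forms the other end, while the phenyl group stands on the carbon next to that methylene.

The reactant is a four-membered ring of three carbons and one nitrogen, read around as C3, N4, C8, C7.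

As drawn, from left to right, this step is a four-electron ring opening of a 1-azetine.

Now go through the changes bond by bond. C7-C8 breaks. C7-C3 rises to a double bond, which turns C7 into a methylene end. N4-C8 rises to a double bond. C3-N4 drops to a single bond. No bond forms between atoms that were unbonded in the reactant, so the four atoms stay in one line and the ring opens to the chain C7, C3, N4, C8. The reactant has one carbon-nitrogen double bond among these atoms; the product has one carbon-carbon double bond and one carbon-nitrogen double bond, joined through C3-N4.

The substituents stay where they were. The nitro group remains on C8, with its formal plus charge on nitrogen and its formal minus charge on one oxygen, on both sides of the arrow. The phenyl group remains on C3. The hydrogens also keep their places, two on C7 and one on C8. The product has no ring apart from the phenyl ring, and C8, now a doubly bonded carbon, is no longer a stereocentre.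

A bond's progress is the share made of its change in Wiberg bond order from end to end of the path; the energies, electronic, in the gas phase, at B3LYP-D3(BJ)/def2-SVP, count from the minimum at the reactant end of the path. The step has a barrier of 35.1 kcal/mol and a reaction energy of +3.6 kcal/mol. The saddle point has C7-C8 at 2.15 Å (bond order 0.51). The 284 steps of its class, computed alike, have a median of 46% for how far the breaking bond has come at the saddle point, and eight of ten lie between 44% and 50%; here it is 50%: this step lies at the upper edge of that span. Up to a reaction energy of -6.2 kcal/mol, their median, these steps make up the more downhill half, with saddle points at a median of 45%; the other half at 47%: in this class the bonds have come less far at the saddle points of the more downhill steps; this step is of the less downhill half. Three classes computed alike, in the order of their median reaction energies, each with that median and with the median of how far the bonds have come at its saddle points: 67 steps of the kind a diimide reduction of an alkyne: -89.5 kcal/mol, 15%; 251 steps of the kind a [2+2] cycloaddition of two ketenes to a 4-alkylidene beta-lactone (the diketene type): -30.8 kcal/mol, 33%; this step's own class, 284 steps: -6.2 kcal/mol, 46%.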